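`CC(C)(c1c(F)c(F)c(F)c(F)c1F)[C:4]#[CH:7].C[S:2][OH:1]`

As drawn, a carbon bearing two methyl groups and a fluorinated benzene ring sits next to C4, a hydrogen sits on C7, and a methyl group sits on S2: `CC(C)(c1c(F)c(F)c(F)c(F)c1F)[C:4]#[CH:7].C[S:2][OH:1]>>CC(C)(c1c(F)c(F)c(F)c(F)c1F)/[CH:4]=[CH:7]/[S@:2](C)=[O:1]`. As drawn, from left to right, this step is a syn addition of a sulfenic acid to an alkyne over five centres, giving the vinyl sulfoxide. On the left stand two molecules. One is a terminal alkyne, with C4 and C7 joined by a triple bond; C7 is the alkyne end and bears one hydrogen, and C4 is bonded to the carbon that carries the two methyl groups and the ring. The benzene ring of that substituent has five fluorine atoms, one on every ring carbon that is free of the side chain. The other molecule is the sulfenic acid, in which S2 is bonded to the methyl carbon and to O1, and O1 bears H1. On the right stands one molecule, the vinyl sulfoxide. Two bonds are new there: C4-H1 forms and C7-S2 forms. One bond is gone: O1-H1 breaks, and H1 passes from O1 to C4. C4 and C7 are joined by a double bond in the product, and each of them carries one hydrogen. The other substituent at C7 is S2, which carries the methyl group and a double bond to O1, and the drawing gives S2 a defined configuration. The other substituent at C4 is the carbon with the two methyl groups and the ring. The double bond is drawn with S2 and that carbon on opposite sides, and with H1 on the same side as S2. The two levels differ in how the energy is computed, not in the structures: the geometries are those of B3LYP-D3(BJ)/def2-SVP; the comparison is of electronic energies in the gas phase; reaction energies are differences between the separate, relaxed molecules of the two sides. This step's reaction energy is -27.7 kcal/mol at B3LYP-D3(BJ)/def2-SVP and -32.2 kcal/mol at ωB97M-V/def2-TZVP; the shift is -4.5 kcal/mol. In this class, with 289 steps counted, shifts run from -5.1 kcal/mol to -2.8 kcal/mol in eight cases of ten, with a median of -4.4 kcal/mol; this step is among those counted and lies inside that span. For a further step of this class, take 4.4 kcal/mol off its reaction energy at B3LYP-D3(BJ)/def2-SVP to estimate the one at ωB97M-V/def2-TZVP, allowing 1.6 kcal/mol (how far that span reaches from its median); such a margin covers the move from one level to the other and says nothing of the error left at the second. On this step: -27.7 kcal/mol less 4.4 kcal/mol gives -32.1 kcal/mol; the calculation at ωB97M-V/def2-TZVP has -32.2 kcal/mol, a gap of 0.1 kcal/mol, inside the margin.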